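`C[C:5]#[C:2]C.Fc1c(F)c(F)c([S:6][OH:7])c(F)c1F`

One group differs between the two reactions: the substituent on S6, pentafluorophenyl in one member and tert-butyl in the other. The pentafluorophenyl member is drawn as `C[C:5]#[C:2]C.Fc1c(F)c(F)c([S:6][OH:7])c(F)c1F>>C/[CH:5]=[C:2](\C)[S@:6](c1c(F)c(F)c(F)c(F)c1F)=[O:7]`. In the tert-butyl member, `CC(C)(C)SO` takes the place of `OSc1c(F)c(F)c(F)c(F)c1F`, and the partner `CC#CC` stays as it is.

In both reactions, C5-H7 forms, C2-S6 forms and O7-H7 breaks. The varied group sits directly on S6, an atom that takes on a new bond, and one atom away from O7, which gives up H7. What does this change do to the barrier? What does it do to the bond at S6, and to the two bonds at H7?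

Start with the barrier, and with a note on the energies: unless the sentence names something else, read every energy as electronic energy at ωB97M-V/def2-TZVP on geometries from B3LYP-D3(BJ)/def2-SVP in the gas phase and every barrier as measured from the separated molecules. For this pair, from the pentafluorophenyl member to the tert-butyl member the barrier in electronic energy above the separated molecules at ωB97M-V/def2-TZVP//B3LYP-D3(BJ)/def2-SVP in the gas phase goes down by 1.5 kcal/mol, from 19.2 kcal/mol to 17.7 kcal/mol.

Now the transition states, one bond at a time. The group stands on S6. What distance separates C2 and S6 in the two saddle points? In the optimised structures, C2-S6 at the transition state of the tert-butyl member, 2.41 Å, is shorter than that bond at the transition state of the pentafluorophenyl member, 2.45 Å.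

H7 travels from O7 to C5 in this step. How long is the breaking bond O7-H7? O7-H7 at the transition state of the pentafluorophenyl member, 1.24 Å, is longer than that bond at the transition state of the tert-butyl member, 1.18 Å. And the forming bond C5-H7? C5-H7 at the transition state of the tert-butyl member, 1.42 Å, is longer than that bond at the transition state of the pentafluorophenyl member, 1.36 Å.

The next measure is bond order: bond orders are Wiberg bond orders in the IAO basis, at B3LYP-D3(BJ)/def2-SVP. How far have the three bonds come on average? The mean share of their change in bond order that the three forming and breaking bonds have made at the transition state of the pentafluorophenyl member, 43%, and that at the transition state of the tert-butyl member, 41%, are about the same.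

Inside each member, how do the two bonds at H7 stand to one another? At the transition state of the pentafluorophenyl member, O7-H7 and C5-H7 are about equally far along, and O7-H7 and C5-H7 are about equally far along at the transition state of the tert-butyl member.

How evenly do the three bonds change in each structure? The pentafluorophenyl member shows a synchronicity of 0.93 at the transition state of the pentafluorophenyl member, and the tert-butyl member shows a synchronicity of 0.98 at the transition state of the tert-butyl member.

Where on the path do the two saddle points stand? The transition state is central in both members.

Where does the step end? The products are `C/[CH:5]=[C:2](\C)[S@@:6](=[O:7])c1c(F)c(F)c(F)c(F)c1F` and `C/[CH:5]=[C:2](\C)[S@:6](=[O:7])C(C)(C)C`, each with the former H7 on C5 and S6 on C2. For this end of the step, the reaction energy in electronic energy between the separate, relaxed molecules of the two sides at ωB97M-V/def2-TZVP//B3LYP-D3(BJ)/def2-SVP in the gas phase for the tert-butyl member, -26.4 kcal/mol, is lower than that for the pentafluorophenyl member, -23.7 kcal/mol.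

What of the energies from the geometry optimisation itself? There, the barrier in electronic energy above the separated molecules at B3LYP-D3(BJ)/def2-SVP in the gas phase for the pentafluorophenyl member, 12.9 kcal/mol, is higher than that for the tert-butyl member, 11.3 kcal/mol.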